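How high is the barrier of this step, and how far does that number differ from one level of theory to the next?

Let us begin with the reactant, `c1cc[c:9]([N+:7]#[C-:2])c(C2CC2)c1`. C9 is a carbon of the benzene ring, and it carries the isocyano group through N7. N7 bears a formal plus charge and the terminal C2 a formal minus charge. The ring carbon next to C9 holds the other substituent. That substituent is a cyclopropyl group, a ring of three carbons. Now look at the product, `c1cc[c:9]([C:2]#[N:7])c(C2CC2)c1`. Here C9 is bonded to C2, and N7 stands at the end of the triple bond as the cyano nitrogen. So C9-N7 breaks and C9-C2 forms. The step drawn here, read from left to right, is a rearrangement of an isocyanide to a nitrile.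

That leaves two open questions. How high is the saddle point between these two structures? And how far does its height differ from level to level? The saddle point and the minima on both sides were optimised at B3LYP-D3(BJ)/def2-SVP in the gas phase, and every other level is a single point on those geometries. Energies are given in electronic energy at B3LYP-D3(BJ)/def2-SVP in the gas phase, unless something else is named, and a barrier is counted from the reactant at its lowest located minimum. For the step itself, the calculation finds a 42.1 kcal/mol barrier in electronic energy above the reactant at its lowest located minimum at B3LYP-D3(BJ)/def2-SVP in the gas phase.

Let us now take the single points one at a time. The first yields a 41.8 kcal/mol barrier in electronic energy above the reactant at its lowest located minimum at B3LYP/def2-SVP//B3LYP-D3(BJ)/def2-SVP in the gas phase. The second brings a 41.1 kcal/mol barrier in electronic energy above the reactant at its lowest located minimum at PBE0-D3(BJ)/def2-SVP//B3LYP-D3(BJ)/def2-SVP in the gas phase. The third comes to a 42.1 kcal/mol barrier in electronic energy above the reactant at its lowest located minimum at ωB97X-D/def2-SVP//B3LYP-D3(BJ)/def2-SVP in the gas phase. That same functional with its second basis set gives a 38.9 kcal/mol barrier in electronic energy above the reactant at its lowest located minimum at ωB97X-D/def2-TZVP//B3LYP-D3(BJ)/def2-SVP in the gas phase. The final single point arrives at a 38.3 kcal/mol barrier in electronic energy above the reactant at its lowest located minimum at M06-2X/6-31G(d)//B3LYP-D3(BJ)/def2-SVP in the gas phase.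

What about the two ends of the step, product against reactant? On the geometries as optimised, the step has a -19.5 kcal/mol reaction energy in electronic energy between the separate, relaxed molecules of the two sides at B3LYP-D3(BJ)/def2-SVP in the gas phase. In the same order as before, the first single point supplies a -19.8 kcal/mol reaction energy in electronic energy between the separate, relaxed molecules of the two sides at B3LYP/def2-SVP//B3LYP-D3(BJ)/def2-SVP in the gas phase. The second has a -20.2 kcal/mol reaction energy in electronic energy between the separate, relaxed molecules of the two sides at PBE0-D3(BJ)/def2-SVP//B3LYP-D3(BJ)/def2-SVP in the gas phase. The third has a -19.2 kcal/mol reaction energy in electronic energy between the separate, relaxed molecules of the two sides at ωB97X-D/def2-SVP//B3LYP-D3(BJ)/def2-SVP in the gas phase. Its partner with the second basis set has a -20.8 kcal/mol reaction energy in electronic energy between the separate, relaxed molecules of the two sides at ωB97X-D/def2-TZVP//B3LYP-D3(BJ)/def2-SVP in the gas phase. The final one has a -20.1 kcal/mol reaction energy in electronic energy between the separate, relaxed molecules of the two sides at M06-2X/6-31G(d)//B3LYP-D3(BJ)/def2-SVP in the gas phase.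

Now for your second question, taken barrier by barrier and in the same order. To start with, going from B3LYP-D3(BJ)/def2-SVP to B3LYP/def2-SVP//B3LYP-D3(BJ)/def2-SVP, in electronic energy in the gas phase, moves the barrier, counted from the reactant at its lowest located minimum, by 0.3 kcal/mol, which counts as about the same. Next, going from B3LYP-D3(BJ)/def2-SVP to PBE0-D3(BJ)/def2-SVP//B3LYP-D3(BJ)/def2-SVP, in electronic energy in the gas phase, moves the barrier, counted from the reactant at its lowest located minimum, by 1.0 kcal/mol, which counts as about the same. For the third single point, going from B3LYP-D3(BJ)/def2-SVP to ωB97X-D/def2-SVP//B3LYP-D3(BJ)/def2-SVP, in electronic energy in the gas phase, moves the barrier, counted from the reactant at its lowest located minimum, by 0.0 kcal/mol, which counts as about the same. With the second basis set, going from B3LYP-D3(BJ)/def2-SVP to ωB97X-D/def2-TZVP//B3LYP-D3(BJ)/def2-SVP, in electronic energy in the gas phase, lowers the barrier, counted from the reactant at its lowest located minimum, by 3.2 kcal/mol. Finally, going from B3LYP-D3(BJ)/def2-SVP to M06-2X/6-31G(d)//B3LYP-D3(BJ)/def2-SVP, in electronic energy in the gas phase, lowers the barrier, counted from the reactant at its lowest located minimum, by 3.8 kcal/mol.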